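The bonds that have to be made and altered in this step are named by the atom labels of `C[N-:4][N+:7]#[C:3]C(F)(F)F.N#CC[N:8]=[CH2:1]>>C[N:4]1[N:7]=[C:3](C(F)(F)F)[N:8](CC#N)[CH2:1]1`.

The step drawn here, read from left to right, is a 1,3-dipolar cycloaddition of a nitrile imine to an imine.

Two bonds form: C3-N8 and N4-C1. The drawn structures show no bond breaking outright; three bonds between the reacting atoms stay in place from one side of the arrow to the other.

One partner is `C[N-:4][N+:7]#[C:3]C(F)(F)F`, whose reacting chain runs N4, N7, C3. N4 is the nitrogen end of that chain and carries a methyl group and the formal negative charge. N7 stands in the middle, carries the formal positive charge and bears no substituent. C3 is the carbon end, is joined to N7 by a triple bond as drawn, and carries a trifluoromethyl group, so three fluorine atoms sit on the carbon next to C3.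

The other partner is `N#CC[N:8]=[CH2:1]`, in which N8 is joined to C1 by a double bond. C1 is a methylene end and bears two hydrogen atoms. N8 carries a cyanomethyl group: a methylene carbon stands next to N8, and that carbon bears the cyano group.

The new bond C3-N8 joins the carbon end of the chain to the imine nitrogen. The new bond N4-C1 joins the nitrogen end of the chain to the methylene end of the imine. In the same step C3-N7 drops to a double bond and N8-C1 drops to a single bond. N4-N7 is drawn as a single bond on both sides of the arrow.

The product is `C[N:4]1[N:7]=[C:3](C(F)(F)F)[N:8](CC#N)[CH2:1]1`, and the formal charges on N4 and N7 are gone from it. A five-membered ring runs through N4, N7, C3, N8 and C1 and closes back onto N4. Within that ring the one double bond is the bond between N7 and C3. C1 stands between the two nitrogen atoms N4 and N8, and C3 stands between N7 and N8. The methyl group stays on N4, the trifluoromethyl group on C3 and the cyanomethyl group on N8, all three outside the ring. The cyano group is carried through unchanged as drawn.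

At the saddle point the reacting atoms form a ring of five atoms.

How far a bond has come means the share that it has made of its change in Wiberg bond order between the path's two ends; energies are electronic, at B3LYP-D3(BJ)/def2-SVP, in the gas phase, counted from the complex of the two partners.

This step's barrier is 11.3 kcal/mol and its reaction energy -52.6 kcal/mol.

The saddle point in numbers: C3-N8 2.16 Å (bond order 0.27) and N4-C1 2.45 Å (bond order 0.16).

On the mean the two forming bonds have come 20% of their way at the saddle point; the 39 steps of its class computed alike show a median of 21%, eight of ten between 19% and 24%: this step lies at the lower edge of that span, within a point of its end.

Halved at the median of their reaction energies, -52.4 kcal/mol, these steps show a median of 20% at the saddle points of the more downhill half and of 22% in the other half: 2 points apart, the more downhill half the less far along, but step by step the tie is weak (a correlation of +0.39 between reaction energy and progress; under +0.50): in this class the two halves do not part clearly; this step is of the more downhill half.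

Three classes, computed alike and ordered by their median reaction energies, each with that median and, behind it, the median of how far the bonds have come at its saddle points: this step's own class, 39 steps: -52.4 kcal/mol, 21%; 38 steps of the kind a concerted [3,3] rearrangement of an O-allylic thiono compound to the S-allylic thiolo compound: -10.3 kcal/mol, 43%; 110 steps of the kind a Chugaev elimination: +5.0 kcal/mol, 46%.

Eight of ten or more of the steps of this step's class keep within 3 points of its median; allow for as much on a next step of the class.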